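Let us write the step on the board: `OC[c:7]1nc[cH:2][n:8][n:9]1.Fc1ccc(C[C:6]#[CH:1])cc1>>OC[c:7]1nc[cH:2][c:6](Cc2ccc(F)cc2)[cH:1]1.[N:8]#[N:9]`. C7 carries the hydroxymethyl group and has N9 as one ring neighbour; its other neighbour is a second ring nitrogen. C2 carries a hydrogen and has N8 beside it, and N8 and N9 are bonded to each other. On the alkyne, C1 is the terminal carbon with its hydrogen, and C6 carries the methylene group that links to the fluorophenyl ring. As drawn, C7-C1 and C2-C6 form, while C7-N9 and N8-C2 break.

So what is open here? How high is the saddle point above the two molecules? How far does that number move with the kind of energy we choose, and how far with the level of theory?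

First, the step itself. As drawn, from left to right, this step is a Diels-Alder reaction of a triazine or pyridazine with an alkyne in which dinitrogen leaves in the same kinetic step. From the saddle point the path followed at this level leads down to the aromatic ring and dinitrogen; at the bicyclic adduct's geometry, far below the saddle point, it crosses a nearly flat shelf, falling only a little, without stopping at a minimum: on this path cycloaddition and loss of dinitrogen are one step.

We need a convention before any energy: what follows is electronic energy at ωB97M-V/def2-TZVP on geometries from B3LYP-D3(BJ)/def2-SVP in the gas phase, with each barrier counted from the separated molecules, wherever nothing else is named. Here the calculation gives a barrier that comes to 19.2 kcal/mol in electronic energy above the separated molecules at ωB97M-V/def2-TZVP//B3LYP-D3(BJ)/def2-SVP in the gas phase.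

Now we walk from the bare electronic energy through the other kinds. With zero-point energy we arrive at a barrier that comes to 20.6 kcal/mol in electronic energy with zero-point energy above the separated molecules at ωB97M-V/def2-TZVP//B3LYP-D3(BJ)/def2-SVP in the gas phase. The enthalpy gives a barrier that comes to 19.9 kcal/mol in enthalpy above the separated molecules at ωB97M-V/def2-TZVP//B3LYP-D3(BJ)/def2-SVP in the gas phase. The free energy gives a barrier that comes to 34.8 kcal/mol in free energy (harmonic, 1 atm) above the separated molecules at ωB97M-V/def2-TZVP//B3LYP-D3(BJ)/def2-SVP in the gas phase.

Then there are the low modes: in the treatment after Grimme, each vibration's entropy lies between that of a harmonic oscillator and that of a free rotor, the softer the vibration, the closer to the rotor, while zero-point energy and enthalpy stay harmonic. That treatment yields a barrier that comes to 35.4 kcal/mol in free energy (low modes after Grimme, 1 atm) above the separated molecules at ωB97M-V/def2-TZVP//B3LYP-D3(BJ)/def2-SVP in the gas phase.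

The standard state comes next. The harmonic route now gives a barrier that comes to 32.9 kcal/mol in free energy (harmonic, 1 M) above the separated molecules at ωB97M-V/def2-TZVP//B3LYP-D3(BJ)/def2-SVP in the gas phase. The low-mode route gives a barrier that comes to 33.5 kcal/mol in free energy (low modes after Grimme, 1 M) above the separated molecules at ωB97M-V/def2-TZVP//B3LYP-D3(BJ)/def2-SVP in the gas phase.

Now we keep the geometries and change the level. The barrier in electronic energy above the separated molecules in the gas phase, always with the saddle point and the minima on both sides as optimised at B3LYP-D3(BJ)/def2-SVP, comes to 15.2 kcal/mol at B3LYP-D3(BJ)/def2-SVP, 17.2 kcal/mol at M06-2X/6-311+G(d,p), 15.2 kcal/mol at M06-2X/6-31G(d) and 19.2 kcal/mol at ωB97M-V/def2-TZVP. Take the first of the two other levels. Set against B3LYP-D3(BJ)/def2-SVP, M06-2X/6-311+G(d,p)//B3LYP-D3(BJ)/def2-SVP raises the barrier, counted from the separated molecules, by 2.0 kcal/mol; both barriers are in electronic energy in the gas phase. Now the second one. Set against B3LYP-D3(BJ)/def2-SVP, M06-2X/6-31G(d)//B3LYP-D3(BJ)/def2-SVP moves the barrier, counted from the separated molecules, by 0.0 kcal/mol: the two values count as about the same; both barriers are in electronic energy in the gas phase.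

Continuum solvent comes at the end of the list. At B3LYP-D3(BJ)/def2-SVP, in electronic energy, a conductor-like polarizable continuum model of acetonitrile in place of the gas phase raises the barrier, counted from the separated molecules, by 1.9 kcal/mol. With a second model of the same solvent, at B3LYP-D3(BJ)/def2-SVP, in electronic energy, the SMD (solvation model based on density) continuum model of acetonitrile in place of the gas phase raises the barrier, counted from the separated molecules, by 3.4 kcal/mol. With a second solvent, at B3LYP-D3(BJ)/def2-SVP, in electronic energy, the SMD (solvation model based on density) continuum model of toluene in place of the gas phase raises the barrier, counted from the separated molecules, by 3.2 kcal/mol.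

Where does the step lead? The path ends on a -88.9 kcal/mol reaction energy in electronic energy between the minima at the two ends of the path at B3LYP-D3(BJ)/def2-SVP in the gas phase. The same path carries a -92.7 kcal/mol reaction energy in electronic energy between the minima at the two ends of the path at ωB97M-V/def2-TZVP//B3LYP-D3(BJ)/def2-SVP in the gas phase.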